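Which bonds have to be made and broken in `COC(=O)[C@:4]12C[C@](C)(CO)[C@H:8]([CH:3]=[N:7]1)[N:1]=[N:2]2>>COC(=O)[C:4]1=[N:7][CH:3]=[CH:8][C@@](C)(CO)C1.[N:1]#[N:2]`? The step drawn here, read from left to right, is a retro-Diels-Alder loss of dinitrogen from the bicyclic adduct of an azine and an alkene.

Two bonds break, C4-N2 and N1-C8, and the drawing joins no pair of atoms that stood apart in the reactant. Each of the two links a bridgehead carbon to the bridge of two nitrogen atoms.

What is the reactant? It is a bicycle with C4 and C8 as bridgeheads and three bridges of two atoms each between them. The first bridge is N2 and N1, joined by a double bond. The second is N7 and C3, also joined by a double bond, with N7 on C4 and C3 on C8. The third is a methylene group on C4 and a quaternary carbon on C8.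

What sits at the reacting atoms? C4 carries the methyl ester group and no hydrogen. C8 and C3 carry one hydrogen each, and N7 carries no further group. The quaternary carbon beside C8 holds a methyl group and a hydroxymethyl group.

What comes out? One product is dinitrogen, with N2-N1 drawn as a triple bond. The other is a ring of six atoms, made of the two remaining bridges and the two bridgehead carbons. In that ring C4-N7 rises to a double bond, C8-C3 rises to a double bond, and C3-N7 drops to a single bond. C4 now bears the ester group, the methylene group and N7; C8 bears its hydrogen, the quaternary carbon and C3.

Both barriers are electronic energies in the gas phase, counted from the reactant at its lowest located minimum, on geometries from B3LYP-D3(BJ)/def2-SVP. -0.1 kcal/mol: by so much this step's barrier moves from B3LYP/def2-SVP, 5.3 kcal/mol, to B3LYP-D3(BJ)/def2-SVP, 5.2 kcal/mol. Eight of ten of the 376 steps of its class computed alike show a move between +0.1 kcal/mol and +0.6 kcal/mol, with a median of +0.3 kcal/mol: this step lies under the lower end of that span. A small median move, +0.3 kcal/mol: the allowance is what to mind; for a next step of this class computed alike, add the class's median to its barrier at B3LYP/def2-SVP and allow 0.3 kcal/mol either way for the barrier at B3LYP-D3(BJ)/def2-SVP: the sum lay that near in eight of ten or more of the steps counted. Taken as it is, this step's barrier at B3LYP/def2-SVP misses the one at B3LYP-D3(BJ)/def2-SVP by 0.1 kcal/mol; the class's median added gives a sum of 5.6 kcal/mol, 0.4 kcal/mol away: outside the allowance; for this one step adding the median widens the miss. This step is one of the 376 steps counted.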